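Look at the two structures the way the forecaster did, with nothing but the drawing at hand. The forecaster thought at once of a cycloaddition between a ring diene and an alkene that bears an aldehyde group. Let me fix the names so that you can follow: partner A is `C=C/C=C/[c:4]1[cH:1][cH:5][cH:2]o1`, which bears C1, C2, C4 and C5, and partner B is `[CH2:3]=[CH:8]C=O`, which bears C3 and C8. The whole change, with its labels, is `C=C/C=C/[c:4]1o[cH:2][cH:5][cH:1]1.O=C[CH:8]=[CH2:3]>>C=C/C=C/[C@@:4]12O[C@@H:2]([CH:5]=[CH:1]1)[C@H:8](C=O)[CH2:3]2`. What has to happen? Two new bonds close a ring: C4-C3 forms and C2-C8 forms. C4 is the ring carbon that carries the open dienyl chain, C2 is the other ring carbon next to the oxygen, C3 is the methylene end of the alkene, and C8 is the carbon that bears the aldehyde group. At the saddle point the reacting atoms make a ring of six atoms, and the path in question is the exo one with the s-cis aldehyde.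

How did the reasoning run from there? The forecaster reasoned that the five-membered ring gives up its delocalization in this step, and it reasoned that this should cost something that an open-chain diene would not pay. The forecaster argued that the aldehyde group polarizes the alkene, so that the bond to the methylene end should be the shorter of the two at the saddle point. It thought that the dienyl chain on C4 would work the other way and should pull the two lengths toward each other. The forecaster judged that this pairing of the ends would not be the best orbital match, and it expected the barrier to go up somewhat for that. As for the look of the saddle point, the forecaster pictured a central one.

Now to the calculation, and geometry comes first. Where does the bond at the substituted carbon stand? The optimised saddle point has a C4-C3 distance of 1.95 Å at the transition state. On this length, the forecast of 2.20 Å for C4-C3 came out 0.25 Å too long. And the bond at the carbon next to the aldehyde group? There you find a C2-C8 distance of 2.22 Å. The forecast of 2.42 Å for C2-C8 came out 0.20 Å too long. For a sense of where both are heading, the adduct shows a C4-C3 distance of 1.58 Å at the product end of the path and a C2-C8 distance of 1.58 Å.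

How far have the bonds come by another yardstick? A word on conventions before you read on: bond orders are Wiberg bond orders in the IAO basis and charges are IAO charges, at B3LYP-D3(BJ)/def2-SVP. By that count, C4-C3 has covered 57% of the way to its product bond order at the transition state, and C2-C8 has covered 39% of the way to its product bond order. Over the pair, the two forming bonds have made 48% of their change in bond order on average. Concerning the place of the saddle point on the path, the blind forecast that the transition state would be central holds: this is a central transition state.

What does it cost the two molecules to get there? Here you need the convention for energies: what follows is enthalpy at ωB97M-V/def2-TZVP on geometries from B3LYP-D3(BJ)/def2-SVP in the gas phase wherever nothing else is named, with each barrier counted from the separated molecules. Split into its parts, the 25.7 kcal/mol of electronic energy to distort partner A, the 15.5 kcal/mol of electronic energy to distort partner B and the electronic interaction energy of -21.8 kcal/mol between them add up to the barrier of 19.4 kcal/mol in electronic energy above the separated molecules at B3LYP-D3(BJ)/def2-SVP in the gas phase. Does the surrounding medium matter to the climb? In the calculation, going from the gas phase to the SMD (solvation model based on density) continuum model of toluene at B3LYP-D3(BJ)/def2-SVP, in electronic energy, moves the barrier, counted from the separated molecules, by 0.1 kcal/mol, which counts as about the same. For the polar medium, going from the gas phase to the SMD (solvation model based on density) continuum model of acetonitrile at B3LYP-D3(BJ)/def2-SVP, in electronic energy, moves the barrier, counted from the separated molecules, by 0.6 kcal/mol, which counts as about the same. On the far side of the saddle point the adduct lies at a -6.3 kcal/mol reaction energy in enthalpy between the separate, relaxed molecules of the two sides at ωB97M-V/def2-TZVP//B3LYP-D3(BJ)/def2-SVP in the gas phase. How high, then, is the climb itself? The computed answer is a barrier in enthalpy above the separated molecules at ωB97M-V/def2-TZVP//B3LYP-D3(BJ)/def2-SVP in the gas phase that comes to 21.2 kcal/mol. Set against this number, the blind forecast of 20.5 kcal/mol for the barrier in enthalpy above the separated molecules at ωB97M-V/def2-TZVP//B3LYP-D3(BJ)/def2-SVP in the gas phase came out 0.7 kcal/mol too low, which counts as a hit.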